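The forecaster could see the structures, the bonds that change, the level and the medium, and it could see no number of the calculation. The step as drawn is `O=[CH:2][O:6][CH2:1][CH:7]=O>>[O:6]=[CH2:1].O=[CH:2][CH:7]=O`.

What does the drawing say? C2 is the formyl carbon and is joined to O6, O6 is joined to C1, and C1 is joined to the aldehyde carbon C7. The new bond C2-C7 forms, C1-C7 and C2-O6 break, and C1-O6 rises to a double bond. At the transition state the reacting atoms C2, O6, C1 and C7 form a ring of four atoms.

How high should the climb be? The forecaster reasoned that a four-membered cyclic transition state would be poorly suited to a smooth path. It expected a cost there, since the orbitals could not all overlap well at once. The new carbon-carbon bond and the new carbonyl pi bond should return energy as the old bonds go. The forecaster judged that the carbonyl groups on C2 and C7 would help only a little. It concluded that nothing here would give strong stabilization.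

How long should the changing bonds be? The forecaster reasoned that carbon-carbon bond formation in so constrained a ring would lag, so C2-C7 should still be long at the transition state. C2-O6 should be clearly stretched from a normal ester bond yet short of full cleavage.

Where should the transition state sit? The forecaster judged that it would lie near the middle of the path, with two bonds breaking and one forming all partway along.

Now the energies. The level is B3LYP-D3(BJ)/def2-SVP in the gas phase and the energies are given in electronic energy, unless something else is named; a barrier is counted from the minimum at the reactant end of the path. The step as a whole carries a reaction energy in electronic energy between the minima at the two ends of the path at B3LYP-D3(BJ)/def2-SVP in the gas phase that comes to 32.6 kcal/mol. For the climb, one functional gives a barrier in electronic energy above the minimum at the reactant end of the path at M06-2X/def2-TZVP//B3LYP-D3(BJ)/def2-SVP in the gas phase that comes to 90.6 kcal/mol. Next comes a barrier in electronic energy above the minimum at the reactant end of the path at ωB97M-V/def2-TZVP//B3LYP-D3(BJ)/def2-SVP in the gas phase that comes to 89.5 kcal/mol. Then comes a barrier in electronic energy above the minimum at the reactant end of the path at B3LYP-D3(BJ)/def2-SVP in the gas phase that comes to 88.0 kcal/mol. The blind forecast of 62.0 kcal/mol for the barrier in electronic energy above the minimum at the reactant end of the path at B3LYP-D3(BJ)/def2-SVP in the gas phase was 26.0 kcal/mol too low.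

And the lengths? The new carbon-carbon bond ends as C2-C7 at 1.54 Å at the product end of the path, and the optimised saddle point has C2-C7 at 1.92 Å at the transition state. The forecast of 2.10 Å for C2-C7 was 0.18 Å too long.

The bond from the formyl carbon to its oxygen starts as C2-O6 at 1.34 Å at the reactant end of the path, and the saddle point has C2-O6 at 1.79 Å at the transition state. The forecast of 1.85 Å for C2-O6 was 0.06 Å too long, which counts as a hit.

The other breaking bond goes from C1-C7 at 1.52 Å at the reactant end of the path to C1-C7 at 2.00 Å at the transition state.

How far have the bonds come at the saddle point? Bond orders are Wiberg bond orders in the IAO basis and charges are IAO charges. The calculation assigns a C2-C7 bond order of 0.42 at the transition state and a C1-O6 bond order of 1.32. The bond order of C1-C7 at the transition state, 0.37, is smaller than that of C2-O6, 0.43. On O6 the charges are -0.33 e on O6 at the reactant end of the path and -0.43 e on O6 at the transition state. On C1 they are -0.10 e on C1 at the reactant end of the path and 0.06 e on C1 at the transition state.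

C2-C7 has covered 45% of the way to its product bond order. C1-C7 has covered 62% of the way to its product bond order, and C2-O6 has covered 63% of the way to its product bond order. At the transition state, C2-O6 and C1-C7 are about equally far along. The three forming and breaking bonds have made 57% of their change in bond order on average at the transition state, with a synchronicity of 0.90 at the transition state. The path runs in one stage. As for its position on the path, the blind forecast that the transition state would be central holds: the transition state is central.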